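Begin at the reactant end of the path, where every bond still stands as drawn and nothing else may be taken on trust: `C=[N+]1CCC(=O)[N-]1` and `C/C=C/C=O` are the two partners. The drawing commits to this much: `O=C1CC[N+:6](=[CH2:9])[N-:1]1.C/[CH:5]=[CH:8]/C=O>>C[C@H:5]1[CH2:9][N:6]2CCC(=O)[N:1]2[C@@H:8]1C=O`.

The step drawn here, read from left to right, is a 1,3-dipolar cycloaddition of an azomethine imine to an alkene.

The cyclic partner is a five-membered ring with a carbonyl group in it. N6 in that ring carries the positive charge and a double bond to the methylene carbon C9, and its neighbour N1 carries the negative charge. N1 is also bonded to the carbonyl carbon. The other partner is an alkene with a methyl group on C5 and a formyl group on C8, the two groups trans across the double bond. The product is drawn with two five-membered rings that share two atoms. Two bonds form, C9-C5 and N1-C8. C9-N6 drops to a single bond; C5-C8 drops to a single bond. This path runs through a transition state of endo shape, with the formyl group s-cis to the reacting C5-C8 double bond.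

A drawing says nothing of the path, and a sceptic wants the terms fixed. The setting, unless another is named: electronic energy, B3LYP-D3(BJ)/def2-SVP, the gas phase, with a barrier measured from the complex of the two partners. Talk of bonds needs its terms too: by bond order is meant the Wiberg bond order in the IAO basis, by charge the IAO charge.

How far does C9 stand from C5, and N1 from C8, at the opening of the stretch in which the bonds change? 2% of the way along the stretch of the path in which the bonds change, the electronic energy at B3LYP-D3(BJ)/def2-SVP in the gas phase lies 3.3 kcal/mol above the complex of the two partners; C9-C5 measures 2.57 Å (bond order 0.10), N1-C8 measures 2.77 Å (0.04).

Where, then, does the transition state lie on that stretch? The transition state lies at 29% of the stretch of the path in which the bonds change. How high is that point? It amounts to a 9.6 kcal/mol barrier in electronic energy above the complex of the two partners at B3LYP-D3(BJ)/def2-SVP in the gas phase. Beside it stands a 14.0 kcal/mol barrier in electronic energy above the complex of the two partners at ωB97M-V/def2-TZVP//B3LYP-D3(BJ)/def2-SVP in the gas phase.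

Which of the two new bonds has come further at that transition state? C9-C5 is further along than N1-C8 at the transition state. And how much of their change have C9-C5 and N1-C8 made there? The two forming bonds have made 33% of their change in bond order at the transition state, on average: by that measure (under 40% early, over 60% late) it is early; where it lies on the way, in per cent of the stretch, is another measure.

Do the two bonds change together or one after the other? Along the path N1-C8 lags behind C9-C5. At what point has each of them made half of its change? C9-C5 has made half of its change by 30% of the stretch of the path in which the bonds change; N1-C8 has made half of its change by 70% of that stretch. The path runs in two stages through a single transition state, with no minimum between them.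

What do C9-C5 and N1-C8 measure further on? 98% of the way along the stretch of the path in which the bonds change, the electronic energy at B3LYP-D3(BJ)/def2-SVP in the gas phase lies 10.4 kcal/mol below the complex of the two partners; C9-C5 measures 1.55 Å (bond order 0.96), N1-C8 measures 1.56 Å (0.89). At 98% of that stretch the path is not yet at its end: the energy there lies 14.0 kcal/mol above the minimum at the product end of the path. The calculation gives a reaction energy of -24.4 kcal/mol in electronic energy between the minima at the two ends of the path at B3LYP-D3(BJ)/def2-SVP in the gas phase.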